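When this ring closes, which of its two new bonds gets moving ahead of the other? The step as drawn: `N#C[C:4]#[N+:5][O-:3].C1CC[C:1](=[S:2])C1>>N#C[C:4]1=[N:5][O:3][C:1]2(CCCC2)[S:2]1`. The step drawn here, read from left to right, is a 1,3-dipolar cycloaddition of a nitrile oxide to a thiocarbonyl group. Partner A is `N#C[C:4]#[N+:5][O-:3]`, which bears O3, C4 and N5, and partner B is `[S:2]=[C:1]1CCCC1`, which bears C1 and S2.

Start with partner A. C4 carries the cyano group and is triply bonded to N5, which holds the positive charge, while O3 holds the negative one. In partner B, C1 is a member of a five-membered carbon ring and holds S2 through a double bond. In the product, C4, N5, O3, C1 and S2 make up a new five-membered ring, and C1 belongs to both rings. Two bonds form: C4-S2 and O3-C1. S2-C1 drops to a single bond, and C4-N5 ends up as a double bond. Nothing in the drawing breaks outright: every atom that was bonded stays bonded. The cyano group stands right on one reacting carbon, and two ring methylene groups flank the other.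

Three things are open. Do the two new bonds grow in one move? Which partner gives electrons? And what does it cost to get there?

Go to the saddle point, which has a single imaginary frequency of 303i cm-1. Its structure has 2.38 Å for C4-S2 and 2.56 Å for O3-C1 at the transition state. In the closed ring these bonds come to a C4-S2 distance of 1.77 Å at the product end of the path and an O3-C1 distance of 1.46 Å.

How far has each bond travelled? The bond orders are of Wiberg's kind, in the IAO basis and the charges are IAO charges, at B3LYP-D3(BJ)/def2-SVP. C4-S2 has made 30% of its change in bond order at the transition state, and O3-C1 has made 15% of its change in bond order. In bond orders, the bond order of O3-C1 at the transition state, 0.14, is smaller than that of C4-S2, 0.31. And the bonds already present in the partners? The saddle point has a bond order of 1.99 for C4-N5 at the transition state, a bond order of 1.64 for S2-C1 and a bond order of 1.45 for N5-O3. As for the sequence, along the path C4-S2 changes before O3-C1. The path has a single stage, with a synchronicity of 0.68 at the transition state. This is an early transition state.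

Now the electrons. Partner B has given up 0.15 e of charge at the transition state, and partner A has taken up 0.15 e of charge at the transition state. On the sulfur end, the calculation has -0.11 e on S2 at the reactant end of the path and 0.01 e on S2 at the transition state.

Now the cost. What follows is electronic energy at ωB97M-V/def2-TZVP on geometries from B3LYP-D3(BJ)/def2-SVP in the gas phase, with each barrier counted from the separated molecules, wherever nothing else is named. The step has a barrier that comes to 6.6 kcal/mol in electronic energy above the separated molecules at ωB97M-V/def2-TZVP//B3LYP-D3(BJ)/def2-SVP in the gas phase. What about a solvent around the molecules? At B3LYP-D3(BJ)/def2-SVP, in electronic energy, the SMD (solvation model based on density) continuum model of acetonitrile in place of the gas phase raises the barrier, counted from the separated molecules, by 2.8 kcal/mol. For the other solvent in the calculation, at B3LYP-D3(BJ)/def2-SVP, in electronic energy, the SMD (solvation model based on density) continuum model of toluene in place of the gas phase raises the barrier, counted from the separated molecules, by 2.4 kcal/mol.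

Where does the step end? It closes with a reaction energy of -46.9 kcal/mol in electronic energy between the separate, relaxed molecules of the two sides at ωB97M-V/def2-TZVP//B3LYP-D3(BJ)/def2-SVP in the gas phase.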